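Which bonds have to be made and which broken in `C[Si](C)(C)/[CH:3]=[CH:2]/[CH2:9][O:5][C:1](C(F)(F)F)=[NH:6]>>C[Si](C)(C)[C@@H:3]([CH:2]=[CH2:9])[NH:6][C:1](C(F)(F)F)=[O:5]`? N6-C3 forms and O5-C9 breaks. That is one new bond and one lost bond, and both of them are sigma bonds between atoms that lie at opposite ends of the change.

What else has to give way? C1-O5 rises to a double bond. C9-C2 rises to a double bond. N6-C1 drops to a single bond. C2-C3 drops to a single bond. The reactant therefore has its two double bonds at C1 and at C3, one to nitrogen and one to carbon, and the product has its two double bonds at C1 and at C9, one to oxygen and one to carbon.

How are the reacting atoms linked as drawn? They make one open chain: N6 is bonded to C1, C1 to O5, O5 to C9, C9 to C2 and C2 to C3. N6 and C3 are the two ends of this chain, and O5-C9 is the link at its midpoint. The new bond joins the ends, and the lost bond cuts the chain at that link.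

Which groups take no part? The trimethylsilyl group stays on C3, the trifluoromethyl group stays on C1, and the hydrogen on N6 stays on N6. The reactant's double bond C2-C3 is drawn with the silyl group and C9 on opposite sides. In the product, C3 bears silicon, nitrogen, hydrogen and C2, and it is drawn as a stereocentre. C9 ends as a terminal methylene group, and N6 and C1 are part of an amide.

What shape do the six atoms take on the way? All six bond changes belong to this one step, and at the saddle point the reacting atoms form a ring of six atoms, a chair.

How high is the pass between these two structures?

Energies are electronic, at B3LYP-D3(BJ)/def2-SVP; the barrier is counted from the minimum at the reactant end of the path; each number in a solvent rests on single points at the gas-phase geometries and is set against the gas phase; 0.5 kcal/mol or less counts as about the same. The calculation gives a barrier of 29.6 kcal/mol in the gas phase.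

In the conductor-like model acetonitrile lowers the barrier by 2.5 kcal/mol and toluene lowers it by 1.3 kcal/mol. In SMD acetonitrile lowers the barrier by 2.9 kcal/mol and toluene lowers it by 1.5 kcal/mol. The conductor-like model and SMD lie within 0.5 kcal/mol of each other in the barrier, for each solvent.

By charge is meant the IAO charge. The labelled atoms are N6, C1, O5, C9, C2 and C3 of the drawn chain, and at them N6-C3 forms, O5-C9 breaks, C1-O5 and C9-C2 rise to double bonds, and N6-C1 and C2-C3 drop to single bonds. At the transition state the labelled atoms bear about as much charge, signs aside, as at the reactant end of the path. Of every 100 steps computed alike whose labelled atoms bear about as much charge, signs aside, at the transition state, acetonitrile in the conductor-like model lowers the barrier in 51, leaves it about the same in 33 and raises it in 16: this step is one of the 51 with the lower barrier; in SMD acetonitrile lowers this step's barrier.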